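`C/[CH:9]=[CH:7]/[N-:6][N+:1]#[C:2]C1CC1`

Notes to self on this step: a cyclopropyl group sits on C2 and a methyl group on C9, and C9 also carries one hydrogen, in `C/[CH:9]=[CH:7]/[N-:6][N+:1]#[C:2]C1CC1>>C[C@@H:9]1[CH:7]=[N:6][N:1]=[C:2]1C1CC1`. As drawn, from left to right, this step is a 1,5-electrocyclisation of an N-vinyl nitrile imine. The left side, `C/[CH:9]=[CH:7]/[N-:6][N+:1]#[C:2]C1CC1`, is an open chain: C9 is joined to C7 by a double bond drawn trans, C7 is bonded to N6, N6 to N1, and N1 to C2 by a triple bond. N6 bears the formal negative charge and N1 the formal positive charge. The right side, `C[C@@H:9]1[CH:7]=[N:6][N:1]=[C:2]1C1CC1`, is a neutral five-membered ring with two neighbouring nitrogens. The new bond is C2-C9, and it closes that ring. No bond is gone as drawn. C7-C9 drops to a single bond, N6-C7 rises to a double bond, and C2-N1 drops to a double bond. On the product side C9 carries the methyl group, a hydrogen, C7 and C2, and it is drawn as a stereocentre. One set of geometries, optimised at B3LYP-D3(BJ)/def2-SVP, serves both levels; a reaction energy is the difference between the reactant and the product, each at its lowest located minimum; the energies are electronic, in the gas phase. This step's reaction energy reads -43.3 kcal/mol at M06-2X/def2-TZVP and -48.8 kcal/mol at ωB97M-V/def2-TZVP; the shift is -5.5 kcal/mol. For this class (153 counted steps), the shift has a median of -5.8 kcal/mol, eight of ten from -6.6 kcal/mol to -5.1 kcal/mol; among those counted, this step lies inside that span. For a further step in this class, the estimate of the reaction energy at ωB97M-V/def2-TZVP is the value at M06-2X/def2-TZVP less 5.8 kcal/mol, with a margin of 0.8 kcal/mol (how far that span reaches from its median); what the margin covers is the shift's spread among the counted steps, not the error of either level. Applied to this step, the rule turns -43.3 kcal/mol into -49.1 kcal/mol (less 5.8 kcal/mol); the calculation at ωB97M-V/def2-TZVP has -48.8 kcal/mol, a gap of 0.3 kcal/mol, inside the margin; the rule aside, 5.5 kcal/mol separates the value at M06-2X/def2-TZVP from the value at ωB97M-V/def2-TZVP.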